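A: The step as drawn is `CN(C)C(=O)[C:5](/[CH:3]=[N:2]/C)=[N+:7]=[N-:4]>>CN(C)C(=O)[c:5]1[cH:3][n:2](C)[n:4][n:7]1`. C5 carries the dimethylamide group and the diazo nitrogens, N7 and then N4. Next to C5 sits C3, the imine carbon with its one hydrogen, and N2, the imine nitrogen, carries a methyl group.

B: What links the two ends?

A: N4 is bonded to N7 alone on the left, and N2 to C3 and its methyl group. One new bond is drawn: N2-N4 forms. The product holds a five-membered ring of three nitrogens and two carbons. As drawn, from left to right, this step is a ring closure of an alpha-diazoimine to a 1,2,3-triazole.

B: Where was the geometry found?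

A: The saddle point and the minima on both sides were optimised at B3LYP-D3(BJ)/def2-SVP in the gas phase. Every other level here is a single point on those geometries.

B: Then three things are open. How high is the barrier at that level, what is the reaction energy, and how far do both differ at the other levels?

A: Unless something else is named, an energy here is an electronic energy at B3LYP-D3(BJ)/def2-SVP in the gas phase, and a barrier is counted from the reactant at its lowest located minimum. The ring closure has a barrier in electronic energy above the reactant at its lowest located minimum at B3LYP-D3(BJ)/def2-SVP in the gas phase that comes to 5.7 kcal/mol. Between its two sides stands a reaction energy in electronic energy between the separate, relaxed molecules of the two sides at B3LYP-D3(BJ)/def2-SVP in the gas phase that comes to -23.4 kcal/mol.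

B: Take another basis set next: B3LYP-D3(BJ)/6-31G(d).

A: The saddle point then comes with a barrier in electronic energy above the reactant at its lowest located minimum at B3LYP-D3(BJ)/6-31G(d)//B3LYP-D3(BJ)/def2-SVP in the gas phase that comes to 5.7 kcal/mol. The two sides are separated by a reaction energy in electronic energy between the separate, relaxed molecules of the two sides at B3LYP-D3(BJ)/6-31G(d)//B3LYP-D3(BJ)/def2-SVP in the gas phase that comes to -23.6 kcal/mol. Going from B3LYP-D3(BJ)/def2-SVP to B3LYP-D3(BJ)/6-31G(d)//B3LYP-D3(BJ)/def2-SVP, in electronic energy in the gas phase, moves the barrier, counted from the reactant at its lowest located minimum, by 0.0 kcal/mol, which counts as about the same.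

B: Now another functional on the first basis set: PBE0-D3(BJ)/def2-SVP.

A: The calculation gives a barrier in electronic energy above the reactant at its lowest located minimum at PBE0-D3(BJ)/def2-SVP//B3LYP-D3(BJ)/def2-SVP in the gas phase that comes to 5.8 kcal/mol. Beside it stands a reaction energy in electronic energy between the separate, relaxed molecules of the two sides at PBE0-D3(BJ)/def2-SVP//B3LYP-D3(BJ)/def2-SVP in the gas phase that comes to -29.5 kcal/mol. Going from B3LYP-D3(BJ)/def2-SVP to PBE0-D3(BJ)/def2-SVP//B3LYP-D3(BJ)/def2-SVP, in electronic energy in the gas phase, moves the barrier, counted from the reactant at its lowest located minimum, by 0.1 kcal/mol, which counts as about the same.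

B: And the same functional with the other basis set, PBE0-D3(BJ)/def2-TZVP?

A: There the ring closure has a barrier in electronic energy above the reactant at its lowest located minimum at PBE0-D3(BJ)/def2-TZVP//B3LYP-D3(BJ)/def2-SVP in the gas phase that comes to 7.2 kcal/mol. With it comes a reaction energy in electronic energy between the separate, relaxed molecules of the two sides at PBE0-D3(BJ)/def2-TZVP//B3LYP-D3(BJ)/def2-SVP in the gas phase that comes to -27.1 kcal/mol. Going from B3LYP-D3(BJ)/def2-SVP to PBE0-D3(BJ)/def2-TZVP//B3LYP-D3(BJ)/def2-SVP, in electronic energy in the gas phase, raises the barrier, counted from the reactant at its lowest located minimum, by 1.5 kcal/mol.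

B: Two levels remain. What about ωB97M-V/def2-TZVP?

A: The saddle point comes with a barrier in electronic energy above the reactant at its lowest located minimum at ωB97M-V/def2-TZVP//B3LYP-D3(BJ)/def2-SVP in the gas phase that comes to 8.4 kcal/mol. The two sides are separated by a reaction energy in electronic energy between the separate, relaxed molecules of the two sides at ωB97M-V/def2-TZVP//B3LYP-D3(BJ)/def2-SVP in the gas phase that comes to -26.5 kcal/mol. Going from B3LYP-D3(BJ)/def2-SVP to ωB97M-V/def2-TZVP//B3LYP-D3(BJ)/def2-SVP, in electronic energy in the gas phase, raises the barrier, counted from the reactant at its lowest located minimum, by 2.6 kcal/mol.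

B: And ωB97X-D/def2-TZVP?

A: The ring closure has a barrier in electronic energy above the reactant at its lowest located minimum at ωB97X-D/def2-TZVP//B3LYP-D3(BJ)/def2-SVP in the gas phase that comes to 8.6 kcal/mol. Between its two sides stands a reaction energy in electronic energy between the separate, relaxed molecules of the two sides at ωB97X-D/def2-TZVP//B3LYP-D3(BJ)/def2-SVP in the gas phase that comes to -26.1 kcal/mol. Going from B3LYP-D3(BJ)/def2-SVP to ωB97X-D/def2-TZVP//B3LYP-D3(BJ)/def2-SVP, in electronic energy in the gas phase, raises the barrier, counted from the reactant at its lowest located minimum, by 2.9 kcal/mol.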